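Which bonds break in this step, which become double or single bonds, and what are the molecules on its two sides?

The reactant `CC(=O)O[C:5]1=[CH:9][CH2:1][C:7](=O)[O:4][C@H:8]1C` carries an acetate group, bonded through its single-bonded oxygen, on C5 and a methyl group on C8; the product side holds `CC(=O)O/[C:5]([CH:9]=[CH2:1])=[CH:8]/C` and `O=[C:7]=[O:4]`.

The step drawn here, read from left to right, is a retro-hetero-Diels-Alder loss of carbon dioxide from a 3,6-dihydro-2-pyranone to a diene.

The reactant has one six-membered ring, made of five carbons and one oxygen. In that ring, C9 bears one hydrogen, C1 is a methylene group, C7 is a carbonyl carbon, O4 links C7 to C8, and C8 is a stereocentre bearing one hydrogen. The diene is a chain of four carbons, running from a methylene end at C1 through C9 and C5 to C8, and the acetate group stands on C5. The other product, carbon dioxide, consists of C7, its carbonyl oxygen and O4. Two bonds break: C1-C7 and C8-O4. No pair of atoms that is unbonded in the reactant is bonded on the product side. C1-C9 rises to a double bond, C5-C8 rises to a double bond, and O4-C7 rises to a double bond. C9-C5 drops to a single bond.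

Reaction energies are differences between the separate, relaxed molecules of the two sides; both levels are run on one set of geometries, from B3LYP-D3(BJ)/def2-SVP; all energies are electronic energies in the gas phase. From B3LYP/def2-SVP to B3LYP-D3(BJ)/def2-SVP this step's reaction energy goes from -0.8 kcal/mol to 3.5 kcal/mol; the shift is +4.3 kcal/mol; the two levels give the reaction energy opposite signs. In this class, with 492 steps counted, the median shift is +4.3 kcal/mol and eight of ten fall between +3.6 kcal/mol and +5.9 kcal/mol; among those counted, this step lies inside that span. Given a further step of the class, its reaction energy at B3LYP/def2-SVP plus 4.3 kcal/mol stands for the one at B3LYP-D3(BJ)/def2-SVP, give or take 1.6 kcal/mol (how far the span above reaches from its median); that margin is on the change of level alone. On this step -0.8 kcal/mol plus 4.3 kcal/mol gives 3.5 kcal/mol, which is the value computed at B3LYP-D3(BJ)/def2-SVP to the tenth.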